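`COC[NH2+:9][BH3-:8].C[C:2](C(F)(F)F)=[O:1]>>COC[NH:9][BH2:8].C[C@@H:2](C(F)(F)F)[OH:1]`

`c1ccc([NH2+:9][BH3-:8])cc1.C[C:2](C(F)(F)F)=[O:1]>>c1ccc([NH:9][BH2:8])cc1.C[C@H:2](C(F)(F)F)[OH:1]`

One class holds both reactions shown: taken from left to right as drawn, either one is a transfer of two hydrogens from an amine borane to a carbonyl group.

Apart from the hand drawn at C2, one thing differs between the two drawings: the group on N9, a methoxymethyl group in the methoxymethyl member and a phenyl group in the phenyl member. The two alcohols are drawn as mirror images, but each reaction gives both enantiomers. The rest of the account goes for both. The left-hand side holds two molecules. One is the amine borane, where N9 carries H9 and is bonded to B8, and B8 carries H8. The other is the ketone, whose carbonyl carbon C2 bears a methyl group and a trifluoromethyl group and is double-bonded to O1. The right-hand side also holds two molecules: the aminoborane, which has lost H9 and H8, and the alcohol, in which C2 carries the former H8 and O1 carries the former H9.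

Two bonds form, H9-O1 and H8-C2. Two break, H9-N9 and B8-H8. C2-O1 drops to a single bond. The formal plus charge on N9 and the formal minus charge on B8 belong to the left-hand drawing alone.

On both sides the varied group sits directly on N9, an atom whose bonds change. It is attached through its methylene carbon in the methoxymethyl member and through a ring carbon in the phenyl member. B8 is next to N9, so the group stands one atom away from B8. C2 and O1 belong to the other molecule on each side.

Right-hand side less left-hand side, taken between the separate, relaxed molecules of the two sides: that is either member's reaction energy; structures are not part of the comparison: reactants and products are the gas-phase ones in both media; what is compared throughout is the electronic reaction energy at B3LYP-D3(BJ)/def2-SVP; reaction energies are ranked with their signs, the more negative being the lower, and not ranked at 1.0 kcal/mol or less apart.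

The reaction energies in the gas phase are -27.1 kcal/mol (the methoxymethyl member) and -31.2 kcal/mol (the phenyl member); the phenyl member's reaction energy is the lower of the two, by 4.1 kcal/mol.

In a conductor-like polarizable continuum model of toluene the methoxymethyl member shows a reaction energy of -22.9 kcal/mol, the phenyl member one of -26.5 kcal/mol: the phenyl member is lower in reaction energy by 3.6 kcal/mol.

Run the phenyl member's reaction forwards and the methoxymethyl member's backwards, on paper: the energy of that exchange is the phenyl member's reaction energy less the methoxymethyl member's.

The shifts from the gas phase to the conductor-like model of toluene are +4.2 kcal/mol (the methoxymethyl member) and +4.7 kcal/mol (the phenyl member); the difference reads -4.1 kcal/mol in the gas phase and -3.6 kcal/mol in the conductor-like model of toluene and so changes by 0.5 kcal/mol.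

In this class, where 271 pairs of 249 reactions are counted, one reaction energy shifts by 5.8 kcal/mol and a pair's difference by 0.4 kcal/mol (median sizes); in eight pairs out of ten the difference changes by 0.7 kcal/mol at most; a lower member can be named in the gas phase in 198 pairs: in the conductor-like model of toluene the same member is lower in 190, the other in none, and the call is too close in 8; this pair is part of that count.

For a pair of the class that was not counted, no correction is applied: the difference in the gas phase is taken over in the conductor-like model of toluene, and eight times out of ten that misses by 0.7 kcal/mol or less; of the 198 ranked pairs the ranking survives in 190; single reaction energies are shifted at least twice as much, 5.8 kcal/mol against 0.4 kcal/mol in the median; the counts compare one setting with the other and give no verdict on the continuum model.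

This pair: a change of 0.5 kcal/mol in the difference, within the 0.7 kcal/mol that covers eight pairs in ten; the ranking is the same both times: the phenyl member lies lower in the gas phase and in the conductor-like model of toluene.

How often such an estimate holds was counted on some computed cases of the class; for further cases it may hold less often.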